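`CC(C)[S@@:4](=[O:8])[S:3][CH2:6]C1CCCC1`

An isopropyl group sits on S4, which also carries O8 through a double bond, and a cyclopentyl ring sits on C6, the carbon next to S3, in the reaction `CC(C)[S@@:4](=[O:8])[S:3][CH2:6]C1CCCC1>>CC(C)[S:4][OH:8].C1CCC([CH:6]=[S:3])C1`. S3 links the two parts: it is bonded to S4 on one side and to C6 on the other, and C6 carries H6 as well as its ring. The step drawn here, read from left to right, is a syn elimination of a thiosulfinate over five centres, giving a thiocarbonyl compound and a sulfenic acid. Reading the drawing, H6 has to travel from C6 to O8: the H6-O8 bond forms, the H6-C6 bond breaks and the S3-S4 bond breaks. The C6-S3 bond rises to a double bond, and the S4-O8 bond drops to a single bond. The ring of reacting atoms at the saddle point has five atoms: H6, C6, S3, S4 and O8.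

The saddle point and the minima on both sides were optimised at B3LYP-D3(BJ)/def2-SVP in the gas phase. Every other level here is a single point on those geometries. Someone planning a reaction likes one number for a barrier, yet a barrier in a paper always belongs to a level. How high is this one at the level of the geometry? What do the other levels give? And how far does each stand from the geometry's own level?

The setting, unless another is named: electronic energy, B3LYP-D3(BJ)/def2-SVP, the gas phase, with a barrier measured from the reactant at its lowest located minimum. The level of the geometry itself gives a 17.4 kcal/mol barrier in electronic energy above the reactant at its lowest located minimum at B3LYP-D3(BJ)/def2-SVP in the gas phase. Next in the same family come a 20.2 kcal/mol barrier in electronic energy above the reactant at its lowest located minimum at B3LYP-D3(BJ)/6-31G(d)//B3LYP-D3(BJ)/def2-SVP in the gas phase and a 23.2 kcal/mol barrier in electronic energy above the reactant at its lowest located minimum at B3LYP-D3(BJ)/def2-TZVP//B3LYP-D3(BJ)/def2-SVP in the gas phase. A different functional enters with a 17.5 kcal/mol barrier in electronic energy above the reactant at its lowest located minimum at PBE0-D3(BJ)/def2-SVP//B3LYP-D3(BJ)/def2-SVP in the gas phase. The remaining single point yields a 19.8 kcal/mol barrier in electronic energy above the reactant at its lowest located minimum at M06-2X/6-311+G(d,p)//B3LYP-D3(BJ)/def2-SVP in the gas phase.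

Now the whole step, from the starting material to the two products as separate molecules. The level of the geometry puts it at a reaction energy of 17.9 kcal/mol in electronic energy between the separate, relaxed molecules of the two sides at B3LYP-D3(BJ)/def2-SVP in the gas phase. The same family continues with a reaction energy of 19.4 kcal/mol in electronic energy between the separate, relaxed molecules of the two sides at B3LYP-D3(BJ)/6-31G(d)//B3LYP-D3(BJ)/def2-SVP in the gas phase and a reaction energy of 23.1 kcal/mol in electronic energy between the separate, relaxed molecules of the two sides at B3LYP-D3(BJ)/def2-TZVP//B3LYP-D3(BJ)/def2-SVP in the gas phase. The different functional brings a reaction energy of 20.3 kcal/mol in electronic energy between the separate, relaxed molecules of the two sides at PBE0-D3(BJ)/def2-SVP//B3LYP-D3(BJ)/def2-SVP in the gas phase. The remaining single point yields a reaction energy of 10.8 kcal/mol in electronic energy between the separate, relaxed molecules of the two sides at M06-2X/6-311+G(d,p)//B3LYP-D3(BJ)/def2-SVP in the gas phase.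

Back to the barrier, and to the gap between each single point and the geometry's own level, taken in the same order. In electronic energy in the gas phase, the change from B3LYP-D3(BJ)/def2-SVP to B3LYP-D3(BJ)/6-31G(d)//B3LYP-D3(BJ)/def2-SVP raises the barrier, counted from the reactant at its lowest located minimum, by 2.8 kcal/mol. For the next basis set in that family, in electronic energy in the gas phase, the change from B3LYP-D3(BJ)/def2-SVP to B3LYP-D3(BJ)/def2-TZVP//B3LYP-D3(BJ)/def2-SVP raises the barrier, counted from the reactant at its lowest located minimum, by 5.8 kcal/mol. Turning to the different functional, in electronic energy in the gas phase, the change from B3LYP-D3(BJ)/def2-SVP to PBE0-D3(BJ)/def2-SVP//B3LYP-D3(BJ)/def2-SVP moves the barrier, counted from the reactant at its lowest located minimum, by 0.1 kcal/mol: the two values count as about the same. For the remaining single point, in electronic energy in the gas phase, the change from B3LYP-D3(BJ)/def2-SVP to M06-2X/6-311+G(d,p)//B3LYP-D3(BJ)/def2-SVP raises the barrier, counted from the reactant at its lowest located minimum, by 2.4 kcal/mol. Outside that comparison, ωB97M-V/def2-TZVP, which benchmarks usually find more accurate, gives this step a barrier of 26.2 kcal/mol and a reaction energy of +20.5 kcal/mol on the same geometries.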